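The reaction as drawn is `C[C:1](=O)[N:2](C)/[C:5](C)=[CH:3]/O>>C[C:1](=O)[CH:3](O)/[C:5](C)=[N:2]\C`. The class of this step gathers steps that start from one molecule, drawn from two public data sets and recomputed at one level, in each of which, as here, a carbon-carbon bond forms, a carbon-nitrogen bond breaks, a carbon-nitrogen single bond becomes a double bond and a carbon-carbon double bond becomes a single bond. Of a structure only the changing bonds, and which of them have an atom in common, decide on membership; 10 non-hydrogen atoms is the largest member's size. The bond to be made is C1-C3, and the bond to be broken is N2-C1. The reactant is a single open-chain molecule, an enamide that is also an enol. N2 bears a methyl group, the acetyl group whose carbonyl carbon is C1, and C5. C5 carries a methyl group and is double-bonded to C3, while C3 carries a hydroxyl group and one hydrogen. In the drawing, N2 and the hydroxyl group stand on opposite sides of this carbon-carbon double bond. Along the chain C1, N2, C5, C3, the two atoms of the new bond lie three bonds apart. In the same step, N2-C5 rises to a double bond and C5-C3 drops to a single bond. At the saddle point, the reacting atoms C1, N2, C5 and C3 form a ring of four atoms. The product is an imine: C3 now bears the acetyl group in addition to its hydroxyl group, its hydrogen and C5, and N2 bears its methyl group and the double bond to C5. In this class one molecule passes through the saddle point; level, geometries and harmonic frequencies: B3LYP-D3(BJ)/def2-SVP, gas phase; both barriers count from the minimum at the reactant end of the path. To the electronic barrier is added the change in zero-point energy, the energy that a molecule's vibrations keep even at absolute zero. The electronic barrier of this step, 72.6 kcal/mol, becomes 70.5 kcal/mol with zero-point energy: the correction amounts to -2.1 kcal/mol. -2.3 kcal/mol is the median correction over 194 of the class's steps, and -3.1 kcal/mol to -1.6 kcal/mol holds four in five of them; the step told here lies inside that range. With 2.3 kcal/mol taken off, the electronic barrier met the barrier with zero-point energy within 0.8 kcal/mol in at least four of five counted steps; the same serves for a further step of the class. On this step the rule predicts 70.3 kcal/mol, the calculation finds 70.5 kcal/mol, 0.2 kcal/mol away, inside the margin.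

How often such an estimate holds was counted on some computed cases of the class; for further cases it may hold less often.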